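The first thought goes to the drawn structures: `c1c(O)ccc(CNC(c2[c:7]([cH:5][c:9]3c(O)cccc3c2)O)=O)c1.[CH3:2]>>C(NC(C1=[C:7]([C@@H:5]([C:9]2C(C=CC=C2O)=C1)[CH3:2])O)=O)c1ccc(O)cc1`. What happens here is an addition of a small carbon radical to a ring carbon of a six-membered aromatic ring. The forecaster pictured a delocalised radical of cyclohexadienyl type, centred formally on C9. The forecaster reasoned that addition to benzene should cost a moderate electronic barrier because a full aromatic sextet would be disrupted. It reasoned that addition at an alpha carbon of naphthalene should be easier, since the second ring would keep much of its aromatic character and the spin would spread over it. The forecaster expected the hydroxyl group on C7 to raise the electron density and the local coefficient at C5. The carboxamide group was mistakenly expected to help delocalise the developing radical; the group sits meta to C5, so the radical cannot spread into it. The forecaster judged that neither polar effect should be large, since a methyl radical should be nearly neutral in polarity. The hydroxyl group on the other ring should add only a slight penalty for so small a radical. The forecaster expected an exothermic step and an early transition state, with the forming C5-C2 bond long. It reasoned that this activated position should give a slightly earlier transition state than benzene.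

As drawn, C5 in the reactant is a ring carbon with one hydrogen, bonded to C9 and C7, and C7 bears a hydroxyl group. In the product C5 carries the methyl group as well as its hydrogen, and C5-C2 is the new bond.

Next comes the calculation: barriers start from the separate molecules, as gas-phase electronic energy. The source of both energies and geometries is OrbMol v2 (a neural network potential). The methyl radical meets a 4.4 kcal/mol barrier. The blind forecast of 6.0 kcal/mol for the barrier was 1.6 kcal/mol too high. The step as a whole carries a -30.4 kcal/mol reaction energy, between the separated, relaxed molecules of the two sides. The path began from a single initial conformer.

The geometry comes next, beginning with the ring bonds at C5. The reactant has C9-C5 of length 1.41 Å at the path's reactant end and a C5-C7 distance of 1.37 Å at the path's start. The product has C9-C5 measuring 1.51 Å in the path's last minimum and a C5-C7 distance of 1.50 Å at the product end, and the new bond shows a C5-C2 separation of 1.55 Å at the product end of the path. The saddle point has C9-C5 of length 1.43 Å at the saddle and a C5-C7 distance of 1.39 Å at the saddle point. The forming bond in that same structure shows a C5-C2 length of 2.30 Å at the transition state. The guess of 2.33 Å for C5-C2 turned out 0.03 Å too long. The potential mimics ωB97M-V in def2-TZVPD. A fit to DFT on similar steps raised the energy of the separated reactants by four tenths of a kcal/mol.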